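What can a forecaster see here, and what not? The forecaster had the drawn structures and the bonds that change in front of it, and no number of the calculation. The step as drawn is `C[C:2](=O)[C@H:1](N)/[C:4](C)=[CH:3]/N>>C[C:2](=O)[C@H:3](N)/[C:4](C)=[CH:1]\N`. What do those structures say? In the reactant, the acetyl carbon C2 is bonded to C1, and C1 carries an amino group and is attached to C4. C4 carries a methyl group and is double-bonded to C3, which bears the second amino group. In the product, C2 stands on C3, and the double bond lies between C1 and C4. The C2-C3 bond forms and the C1-C2 bond breaks, so the acetyl group moves from one end of the three-carbon unit C1, C4, C3 to the other.

The forecaster pictured C2 bridging the two ends of that unit through two partial bonds. It reasoned that donation from the two amino groups should ease the shift, but that a concerted acyl migration would remain costly. The forecaster argued that the two ends should lie close in energy, since each terminus bears an amino group. The breaking and forming bonds should then have similar lengths. Each should stretch beyond a normal single bond and still keep bonding overlap. The forecaster concluded that the transition state would be central.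

What has to be known to test this? The geometry comes to hand most directly. The path starts from a C1-C2 distance of 1.54 Å at the reactant end of the path and ends at a C2-C3 distance of 1.54 Å at the product end of the path. Between these two ends, the reacting atoms form a ring of four atoms at the saddle point. The optimised saddle point has a C2-C3 distance of 2.23 Å at the transition state. For this forming bond, the forecast of 2.20 Å for C2-C3 came out 0.03 Å too short, which counts as a hit. The partner in the ring stands at a C1-C2 distance of 2.24 Å. The forecast of 2.20 Å for C1-C2 came out 0.04 Å too short, which counts as a hit.

Then comes the question of cost, and that needs a convention. Here, energies are given in electronic energy at ωB97M-V/def2-TZVP//B3LYP-D3(BJ)/def2-SVP in the gas phase, unless something else is named, and a barrier is counted from the minimum at the reactant end of the path. Between its two ends, the shift has a reaction energy in electronic energy between the minima at the two ends of the path at ωB97M-V/def2-TZVP//B3LYP-D3(BJ)/def2-SVP in the gas phase that comes to -0.2 kcal/mol. How high is the saddle point between them? With the saddle point and the minima on both sides kept as optimised at B3LYP-D3(BJ)/def2-SVP, the barrier in electronic energy above the minimum at the reactant end of the path in the gas phase comes to 57.6 kcal/mol at B3LYP-D3(BJ)/def2-SVP, 63.5 kcal/mol at M06-2X/def2-TZVP and 66.0 kcal/mol at ωB97M-V/def2-TZVP. The blind forecast of 38.0 kcal/mol for the barrier in electronic energy above the minimum at the reactant end of the path at ωB97M-V/def2-TZVP//B3LYP-D3(BJ)/def2-SVP in the gas phase came out 28.0 kcal/mol too low.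

One thing remains to ask: how far has each bond travelled at that saddle point? For this question, by bond order is meant the Wiberg bond order in the IAO basis, by charge the IAO charge, at B3LYP-D3(BJ)/def2-SVP. The calculation assigns a bond order of 0.23 for C2-C3 at the transition state and a bond order of 0.25 for C1-C2. Along the carbon chain, the saddle point has a bond order of 1.10 for C1-C4 and a bond order of 1.13 for C4-C3. What do the charges on the two ends do? The computed values are -0.04 e on C1 at the reactant end of the path and -0.12 e on C1 at the transition state, and for the other end -0.05 e on C3 at the reactant end of the path and -0.11 e on C3 at the transition state. Expressed as progress, C2-C3 has made 23% of its change in bond order, while C1-C2 has made 75% of its change in bond order. C1-C2 is further along than C2-C3 at the transition state, and the path runs in one stage. On average the two forming and breaking bonds stand at 49% of their change in bond order at the transition state, with a synchronicity of 0.47 at the transition state. On the position of the saddle point along the path, the blind forecast that the transition state would be central holds: this is a central transition state.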